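`Clc1cccc([C:5]#[N+:1][N-:4][C:8]2=[C:9]([CH3:6])CCC2)c1`

Notes on this step, read from the drawing outward. C5 carries a benzene ring with a chlorine meta to the point of attachment, and C5 is triply bonded to N1. N1 has the formal plus charge, and N4 next to it has the formal minus charge. N4 sits on C8, C8 is double-bonded to C9, and C9 bears the methyl carbon C6, which holds H6. The carbocycle in the reactant has five members. C6 and C5 are not bonded to each other: the chain linking them runs through C9, C8, N4 and N1.

The reaction as drawn: `Clc1cccc([C:5]#[N+:1][N-:4][C:8]2=[C:9]([CH3:6])CCC2)c1>>Clc1cccc(/[CH:5]=[N:1]/[N:4]=[C:8]2/CCC[C:9]2=[CH2:6])c1`

The step drawn here, read from left to right, is a [1,6] shift of hydrogen from a methyl group, cis to the dipole on the far carbon of the vinyl group, to the nitrile carbon of an N-vinyl nitrile imine, giving an azine. This shift is one of two rival steps of this nitrile imine, and this calculation does not show it to beat the other, ring closure to a 4H-pyrazole.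

Reading the two sides against each other, H6-C6 breaks and H6-C5 forms, so H6 leaves the methyl carbon and ends up on the carbon that bears the benzene ring. C6-C9 rises to a double bond, which leaves a methylene end on the ring. C9-C8 drops to a single bond. C8-N4 rises to a double bond. N1-C5 is triple on the left and double on the right. The formal charges are gone on the right-hand side, and the two nitrogens stand joined by a single bond. Neither ring changes its size as drawn, and the chlorine stays where it is.

Conventions for everything below. The setting, unless another is named: electronic energy, B3LYP-D3(BJ)/def2-SVP, the gas phase, with a barrier measured from the minimum at the reactant end of the path. Bond orders are Wiberg bond orders in the IAO basis.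

Now take H6, sitting between C6 and C5: the point at 25% of the stretch of the path in which the bonds change has an electronic energy at B3LYP-D3(BJ)/def2-SVP in the gas phase of 16.1 kcal/mol above the minimum at the reactant end of the path, with 1.75 Å for H6-C5 (bond order 0.11), 1.13 Å for H6-C6 (0.83).

Where does the transition state lie? The transition state comes at 49% of the stretch of the path in which the bonds change. What distances does H6 have to C5 and C6 at that saddle point? The point at 49% of the stretch of the path in which the bonds change has an electronic energy at B3LYP-D3(BJ)/def2-SVP in the gas phase of 22.7 kcal/mol above the minimum at the reactant end of the path, with 1.38 Å for H6-C5 (bond order 0.43), 1.35 Å for H6-C6 (0.49).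

How high is the saddle point? The calculation finds a barrier of 22.7 kcal/mol at B3LYP-D3(BJ)/def2-SVP in the gas phase, in electronic energy, above the minimum at the reactant end of the path. Beside it stands a barrier of 23.5 kcal/mol at ωB97M-V/def2-TZVP//B3LYP-D3(BJ)/def2-SVP in the gas phase, in electronic energy, above the minimum at the reactant end of the path.

How far have the bond changes come at that point, judged across the bonds as a set? Judged by how far the bond changes have come at the transition state, 47% on average (under 40% early, over 60% late), the transition state is central; the per cent of the stretch says where it lies on the way, which is another measure. The path runs in one stage.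

Back to H6, C5 and C6 on the far side of the saddle point: the point at 98% of the stretch of the path in which the bonds change has an electronic energy at B3LYP-D3(BJ)/def2-SVP in the gas phase of 7.2 kcal/mol above the minimum at the reactant end of the path, with 1.10 Å for H6-C5 (bond order 0.87), 2.02 Å for H6-C6 (0.04).

The point at 98% of that stretch is not the path's end: its energy stands 31.2 kcal/mol above the minimum at the product end of the path. The step comes with a -24.0 kcal/mol reaction energy at B3LYP-D3(BJ)/def2-SVP in the gas phase, in electronic energy, between the minima at the two ends of the path. This step's reaction energy is better taken from ωB97M-V/def2-TZVP, which on the same geometries gives -31.1 kcal/mol.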